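How far along its path does the saddle point of this step lie, and does it go with the other steps of its class?

Let us begin with the drawing, and with what sits at each reacting atom: `O=C(C(F)(F)F)[C:3]([CH:1]=[C:8]=[O:6])=[O:10].FC(F)(F)[CH:9]=[O:4]>>O=C(C(F)(F)F)[C:3]1=[CH:1][C:8](=[O:6])[O:4][C@@H:9](C(F)(F)F)[O:10]1`. In the ketene partner, C8 is the end carbon of the chain. It carries O6 by a double bond and is joined by a double bond to C1. C1 bears one hydrogen and links C8 to C3. C3 is a ketone carbon, double-bonded to O10, and its other neighbour is a second carbonyl carbon, which in turn carries a trifluoromethyl group. So two carbonyl groups stand in a row next to the ketene unit, and the trifluoromethyl carbon lies two bonds from C3. In the aldehyde partner, C9 carries O4 by a double bond, one hydrogen and, directly, a trifluoromethyl group. The atoms that meet are O10 and C8 on the ketene partner, and C9 and O4 on the aldehyde partner.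

The step drawn here, read from left to right, is a [4+2] cycloaddition of an alpha-oxoketene with a carbonyl compound to a 1,3-dioxin-4-one.

Now follow the bonds from left to right. O10 of the ketene partner reaches C9 of the aldehyde, and O10-C9 forms. O4 of the aldehyde reaches C8, and C8-O4 forms. That makes two new bonds, each between a carbon and an oxygen. No atom loses a neighbour in the drawing: every bond of the two partners is still present in the product, some with a changed order. C9-O4 drops to a single bond, O10-C3 drops to a single bond, and C1-C8 drops to a single bond, while C3-C1 rises to a double bond.

Walk round the ring of the product, `[O:6]=[C:8]1[CH:1]=[C:3](C(=O)C(F)(F)F)[O:10][C@H:9](C(F)(F)F)[O:4]1`: C3, C1, C8, O4, C9, O10 and back to C3, six atoms. As drawn, O6 still stands double-bonded to C8. C3 now carries the carbonyl group with its trifluoromethyl group outside the ring. C9 stands between O4 and O10, keeps its hydrogen and its trifluoromethyl group, and is a stereocentre, drawn with one configuration. The two new bonds, O10-C9 and C8-O4, are the ones to watch along the path.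

How far a bond has come means the share that it has made of its change in Wiberg bond order between the path's two ends; energies are electronic, at B3LYP-D3(BJ)/def2-SVP, in the gas phase, counted from the complex of the two partners. 6.3 kcal/mol is the barrier, -23.8 kcal/mol the reaction energy. The saddle point has O10-C9 at 2.06 Å (bond order 0.23) and C8-O4 at 2.07 Å (bond order 0.21). There the two forming bonds have come 22% of their way on the mean; in its class, 179 steps computed alike, the median is 23% and eight of ten lie between 17% and 31%: this step lies inside that span. Halved at the median of their reaction energies, -23.6 kcal/mol, these steps show a median of 21% at the saddle points of the more downhill half and of 26% in the other half: in this class the bonds have come less far at the saddle points of the more downhill steps; this step is of the more downhill half. Three classes, computed alike and ordered by their median reaction energies, each with that median and, behind it, the median of how far the bonds have come at its saddle points: 44 steps of the kind an uncatalysed four-centre hydrosilylation of a carbonyl group: -36.5 kcal/mol, 42%; this step's own class, 179 steps: -23.6 kcal/mol, 23%; 509 steps of the kind a Cope rearrangement: -2.0 kcal/mol, 49%. Eight of ten or more of the steps of this step's class keep within 8 points of its median; allow for as much on a next step of the class; less far the more downhill that next step is.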